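How far does the barrier of this step differ from level to level: `[H]/N=[CH:6]\[C:8](N)=[C:5](\C)[NH:9]C>>[H]/N=[CH:6]\[NH:9]C.C[C:5]#[C:8]N`?

Let us start with the ring of atoms in which the bonds change: at the saddle point the reacting atoms form a ring of four atoms, C6, C8, C5 and N9. To see what happens in that ring, read the structures slowly. In the reactant `[H]/N=[CH:6]\[C:8](N)=[C:5](\C)[NH:9]C`, C8 carries an amino group and is joined to the imine carbon C6 and, by a double bond, to C5. C5 carries a methyl group and N9, and N9 carries a methyl group of its own. In the product `[H]/N=[CH:6]\[NH:9]C`, N9 stands on C6, and in the product `C[C:5]#[C:8]N`, C5 and C8 are the two ends of a triple bond. So N9-C6 forms, while C8-C6 breaks and N9-C5 breaks. One bond forms and two break.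

The saddle point and the minima on both sides were optimised at B3LYP-D3(BJ)/def2-SVP, and every other level is a single point on those geometries. Two questions are open now. What does the dispersion term do to this barrier? And what does going to M06-2X/def2-TZVP do to it?

What follows is electronic energy at B3LYP-D3(BJ)/def2-SVP in the gas phase wherever nothing else is named, with each barrier counted from the minimum at the reactant end of the path. Take the dispersion term to begin with: at B3LYP-D3(BJ)/def2-SVP, in electronic energy, the D3(BJ) dispersion term moves the barrier, counted from the minimum at the reactant end of the path, by 0.3 kcal/mol, which counts as about the same. Then comes the second question, again on the same geometries: going from B3LYP-D3(BJ)/def2-SVP to M06-2X/def2-TZVP//B3LYP-D3(BJ)/def2-SVP, in electronic energy in the gas phase, raises the barrier, counted from the minimum at the reactant end of the path, by 2.7 kcal/mol.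

Now for the barriers themselves: the barrier in electronic energy above the minimum at the reactant end of the path in the gas phase, always with the saddle point and the minima on both sides as optimised at B3LYP-D3(BJ)/def2-SVP, comes to 81.6 kcal/mol at B3LYP-D3(BJ)/def2-SVP, 81.8 kcal/mol at B3LYP/def2-SVP and 84.2 kcal/mol at M06-2X/def2-TZVP.

The same levels also give an energy for the step from one end of the path to the other. The calculation arrives at a reaction energy in electronic energy between the minima at the two ends of the path at B3LYP-D3(BJ)/def2-SVP in the gas phase that comes to 24.7 kcal/mol. Next stands a reaction energy in electronic energy between the minima at the two ends of the path at B3LYP/def2-SVP//B3LYP-D3(BJ)/def2-SVP in the gas phase that comes to 22.8 kcal/mol. Last comes a reaction energy in electronic energy between the minima at the two ends of the path at M06-2X/def2-TZVP//B3LYP-D3(BJ)/def2-SVP in the gas phase that comes to 21.9 kcal/mol.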